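`C[CH:1]=[N+:6]=[N-:8].CC(=O)OC[C:2]1=[CH:7]CCC1`

The ring in which the bonds change has five atoms, C1, N6, N8, C7 and C2, and it stands in the reaction `C[CH:1]=[N+:6]=[N-:8].CC(=O)OC[C:2]1=[CH:7]CCC1>>CC(=O)OC[C@:2]12CCC[C@H:7]1[N:8]=[N:6][C@H:1]2C`.

As drawn, from left to right, this step is a 1,3-dipolar cycloaddition of a diazo compound to an alkene.

The drawing settles which bonds are at stake. Two bonds form, C1-C2 and N8-C7. C1-N6 drops to a single bond, and C2-C7 drops to a single bond. C1 carries a methyl group, and C2 carries the side chain with the ester group.

How high does the saddle point lie, and which number deserves the name of the barrier when one saddle point can be quoted in several kinds of energy?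

Unless something else is named, barriers are counted from the separated molecules and given in electronic energy, in the gas phase, at ωB97M-V/def2-TZVP//B3LYP-D3(BJ)/def2-SVP. On that convention the transition state carries a barrier of 13.7 kcal/mol above the separated molecules, in electronic energy at ωB97M-V/def2-TZVP//B3LYP-D3(BJ)/def2-SVP in the gas phase.

What happens to this number once the vibrations of the molecules enter at their ground level? The saddle point then has a barrier of 15.4 kcal/mol above the separated molecules, in electronic energy with zero-point energy at ωB97M-V/def2-TZVP//B3LYP-D3(BJ)/def2-SVP in the gas phase.

And with the thermal terms at constant pressure? This version of the climb is a barrier of 14.4 kcal/mol above the separated molecules, in enthalpy at ωB97M-V/def2-TZVP//B3LYP-D3(BJ)/def2-SVP in the gas phase.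

The free energy of activation is the difference in Gibbs free energy between the transition state and the reactants in their standard state at a chosen temperature.

How high is the step on that scale? The calculation gives a barrier of 29.5 kcal/mol above the separated molecules, in free energy (harmonic, 1 atm) at ωB97M-V/def2-TZVP//B3LYP-D3(BJ)/def2-SVP in the gas phase. At B3LYP-D3(BJ)/def2-SVP in the gas phase, free energy (harmonic, 1 atm) in place of electronic energy raises the barrier, counted from the separated molecules, by 15.8 kcal/mol.

How much rests on the treatment of the low modes? Their other treatment yields a barrier of 29.4 kcal/mol above the separated molecules, in free energy (low modes after Grimme, 1 atm) at ωB97M-V/def2-TZVP//B3LYP-D3(BJ)/def2-SVP in the gas phase.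

And the standard state? The other reference enters with a barrier of 27.6 kcal/mol above the separated molecules, in free energy (harmonic, 1 M) at ωB97M-V/def2-TZVP//B3LYP-D3(BJ)/def2-SVP in the gas phase. With both choices made, the climb comes out as a barrier of 27.5 kcal/mol above the separated molecules, in free energy (low modes after Grimme, 1 M) at ωB97M-V/def2-TZVP//B3LYP-D3(BJ)/def2-SVP in the gas phase.

Where does the step lead? The path ends with a reaction energy that comes to -28.4 kcal/mol between the minima at the two ends of the path, in electronic energy at B3LYP-D3(BJ)/def2-SVP in the gas phase. It also shows a reaction energy that comes to -36.8 kcal/mol between the minima at the two ends of the path, in electronic energy at ωB97M-V/def2-TZVP//B3LYP-D3(BJ)/def2-SVP in the gas phase.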